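Read off the drawing `C1C[CH2:2][O:9][CH:6]=N1>>C(C[CH:2]=[O:9])N=[CH2:6]`, C6 carries one hydrogen, a double bond to the ring nitrogen and a single bond to O9, while C2 is a methylene group on O9. The bonds that change in this step: a carbon-hydrogen bond forms, a carbon-hydrogen bond breaks, a carbon-oxygen bond breaks and a carbon-oxygen single bond becomes a double bond; the members of its class, steps that start from one molecule, drawn from two public data sets and recomputed here, share this pattern. Membership goes by the changing bonds and by which of them share an atom, not by what else the molecule bears; the largest member has 9 non-hydrogen atoms. The reactant `[CH:6]1=NCC[CH2:2][O:9]1` is a six-membered ring of four carbon atoms, one nitrogen and one oxygen, with two further methylene groups between C2 and the nitrogen. No substituent stands on this ring: every ring carbon carries hydrogen alone beyond its ring bonds, and neither molecule has a formal charge. H2 is one of the two hydrogens on C2. In this step C2-H2 breaks and C6-H2 forms, a transfer of H2 between the two carbons that share O9. O9-C6 breaks in the same step, which opens the ring, and C2-O9 rises to a double bond. At the saddle point the reacting atoms C2, H2, C6 and O9 form a ring of four atoms. The product `[CH2:6]=NCC[CH:2]=[O:9]` is an open chain: C2 now bears one hydrogen as the carbon of an aldehyde group, and C6 bears two hydrogens, the former H2 among them, as the methylene end of an imine. Electronic energies in the gas phase, barriers from the minimum at the reactant end of the path; both levels on geometries from B3LYP-D3(BJ)/def2-SVP. At M06-2X/def2-TZVP this step's barrier is 88.7 kcal/mol, at ωB97M-V/def2-TZVP 86.4 kcal/mol: a move by -2.3 kcal/mol. In its class, 64 steps computed alike, the same change comes to -2.3 kcal/mol in the median and to between -2.9 kcal/mol and -1.5 kcal/mol in eight of ten: this step lies inside that span. Take the barrier at M06-2X/def2-TZVP of a next step computed alike and add the median of its class; the barrier at ωB97M-V/def2-TZVP should lie within 0.8 kcal/mol of that: the sum lay that near in eight of ten or more of the steps counted. Left as it stands, this step's 88.7 kcal/mol at M06-2X/def2-TZVP lies 2.3 kcal/mol from its barrier at ωB97M-V/def2-TZVP; the class's median added gives a sum of 86.4 kcal/mol, 0.0 kcal/mol away: within the allowance. This step belongs to the 64 steps counted.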